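`C[C:1](C)(/[CH:5]=[CH:2]/c1cccc(C#N)c1)[S:6][C:7]#[N:9]>>C[C:1](C)=[CH:5][C@H:2](c1cccc(C#N)c1)[N:9]=[C:7]=[S:6]`

`C[C:1](C)(/[CH:5]=[CH:2]/c1c(F)c(F)c(F)c(F)c1F)[S:6][C:7]#[N:9]>>C[C:1](C)=[CH:5][C@@H:2](c1c(F)c(F)c(F)c(F)c1F)[N:9]=[C:7]=[S:6]`

The pair shown is made of two reactions of a single class: each time, from left to right as drawn, a [3,3]-sigmatropic rearrangement of an allylic cyanate or thiocyanate to an isocyanate or isothiocyanate.

The 3-cyanophenyl member and the pentafluorophenyl member share one labelled chain of atoms. On the left-hand side of each stands an allylic thiocyanate: C1 carries two methyl groups and S6, S6 is joined to C7, and C7 is triply bonded to N9. C1 is also joined to C5, and C5 is doubly bonded to C2, which carries an aryl ring and a hydrogen. On the right-hand side of each stands an allylic isothiocyanate, its chain of N9, C7 and S6 attached to carbon through nitrogen.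

In both reactions N9-C2 forms and S6-C1 breaks. C7-S6 rises to a double bond, and C1-C5 rises to a double bond. C5-C2 drops to a single bond. N9-C7 is triple on the left-hand side and double on the right-hand side.

The one group that is changed is the aryl ring on C2: 3-cyanophenyl in one member, pentafluorophenyl in the other. On both sides of each reaction this ring stands on C2, an atom whose bonds change. The ring carbon attached to C2 is next to that atom. The cyano group of the 3-cyanophenyl member and the five fluorine atoms of the pentafluorophenyl member stand further off, on the other ring carbons.

Either member's reaction energy is a difference between the reactant and the product, each at its lowest located minimum: right-hand side less left-hand side; the same structures, those optimised at B3LYP-D3(BJ)/def2-SVP, are used at both levels; gas phase and electronic energy are common to the four reaction energies; which member has the lower, that is the more negative, reaction energy is said only for differences above 1.0 kcal/mol.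

Taken at B3LYP-D3(BJ)/def2-SVP, the reaction energy is -8.0 kcal/mol in the 3-cyanophenyl member's case and -7.3 kcal/mol in the pentafluorophenyl member's: too close to call, the difference being 0.7 kcal/mol.

The reaction energies at B3LYP-D3(BJ)/def2-TZVP are -4.0 kcal/mol (the 3-cyanophenyl member) and -2.9 kcal/mol (the pentafluorophenyl member); the difference comes to 1.1 kcal/mol, and the lower value belongs to the 3-cyanophenyl member.

The difference, the pentafluorophenyl member's reaction energy less the 3-cyanophenyl member's, is what a formal exchange would cost or give: the pentafluorophenyl member's reaction forwards together with the 3-cyanophenyl member's backwards.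

The shifts from B3LYP-D3(BJ)/def2-SVP to B3LYP-D3(BJ)/def2-TZVP are +4.0 kcal/mol (the 3-cyanophenyl member) and +4.4 kcal/mol (the pentafluorophenyl member); the difference reads +0.7 kcal/mol at B3LYP-D3(BJ)/def2-SVP and +1.1 kcal/mol at B3LYP-D3(BJ)/def2-TZVP and so changes by 0.4 kcal/mol.

For 212 counted pairs from 155 reactions of the class, one reaction energy shifts by 2.3 kcal/mol and a pair's difference by 0.4 kcal/mol (median sizes); in eight pairs out of ten the difference changes by 0.8 kcal/mol at most; a lower member is named at B3LYP-D3(BJ)/def2-SVP in 153 pairs; at B3LYP-D3(BJ)/def2-TZVP that member stays lower in 146, gives way in none, and the call is too close in 7; this pair is one of the pairs counted for the class.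

Given a further pair from this class, the difference at B3LYP-D3(BJ)/def2-SVP serves as the estimate at B3LYP-D3(BJ)/def2-TZVP, to within 0.8 kcal/mol eight times out of ten; of the 153 ranked pairs the ranking survives in 146; for a single reaction energy the median shift is 2.3 kcal/mol: at least twice a difference's 0.4 kcal/mol; whether either level is right in itself, these counts do not say.

This pair's own difference changes by 0.4 kcal/mol between the two settings, within the rule's 0.8 kcal/mol; at B3LYP-D3(BJ)/def2-SVP no lower member can be named, while at B3LYP-D3(BJ)/def2-TZVP the 3-cyanophenyl member lies lower.

How often such an estimate holds was counted on some computed cases of the class; for further cases it may hold less often.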